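Faced with `n1(ncc2c1c(n[c:4]([Cl:8])n2)N(C)c1ccc(cc1)OCC)C.c1cccc[c:6]1[O-:5]>>c1cc(ccc1N(C)c1n[c:4]([O:5][c:6]2ccccc2)nc2cnn(c12)C)OCC.[Cl-:8]`, the forecaster thought of C4 as a well activated position. The change drawn is an attack of an anionic nucleophile on a halogen-bearing aromatic carbon. As drawn, C4-O5 forms and C4-Cl8 breaks. What could make this attack hard or easy? The forecaster reasoned that the two ring nitrogens beside C4 would pull electron density from it. It argued that the amino group and the fused pyrazole would work against this by making the ring a weaker electrophile. Phenoxide was thought to be a stabilized nucleophile that would gain less from bonding to carbon than an alkoxide would. The forecaster assumed that ion-dipole attraction would hold the two partners at a fairly deep reference point, and that the free energy would also have to pay for ordering them. It judged that a modest nucleophile and a deactivated ring would give a moderately late formation of the carbon-oxygen bond. C4-O5 should be stretched well beyond a normal aryl ether bond at the transition state, and C4-Cl8 should be moderately lengthened. The forecaster inferred a figure for the free energy barrier from these same considerations.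

OrbMol v2 (a neural network potential) produced coordinates and energies. Gas-phase free energy (1 atm, 298 K, low modes treated after Grimme) is meant, measured from the partners' complex, if nothing else is said.

What has to be known about the new bond? The optimised transition state has C4-O5 at 1.75 Å in the transition state. The guess of 1.88 Å for C4-O5 is 0.13 Å longer than the calculated value. For scale, the product has a C4-O5 length of 1.38 Å at the path's end. And what of the bond to chlorine? Its two values are C4-Cl8 measuring 1.76 Å at the path's reactant end and C4-Cl8 measuring 1.82 Å at the saddle. The forecast of 2.03 Å for C4-Cl8 is 0.21 Å longer than the calculated value.

Distances alone leave a question open: how much bonding do they carry? Charges and Wiberg bond orders were computed with GFN2-xTB. The transition state shows a bond order of 0.53 for C4-O5 in the transition state beside a bond order of 0.85 for C4-Cl8. The link between O5 and its phenyl ring has to be checked too, and there the computation shows a bond order of 1.18 for C6-O5.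

Has charge moved between the partners? The substrate has taken up charge at the transition state, and the phenoxide has given up charge at the transition state.

What remains is the energy. How does the product side compare with the reactant side? The step comes with a reaction energy that comes to -21.1 kcal/mol from the first minimum to the last, the products staying together as one complex. And how high is the climb to the transition state? The calculation arrives at a 22.5 kcal/mol barrier. The blind forecast of 13.0 kcal/mol for the barrier lies 9.5 kcal/mol under the calculated value. The path was followed from a single starting conformer. The potential imitates ωB97M-V with def2-TZVPD. The energy of the saddle point was lowered by three tenths of a kcal/mol, to agree with DFT on related steps.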